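You have a methyl group on one ring carbon, a hydrogen on the opposite ring carbon and a cyclopropyl group on one alkene carbon: read them off the reaction as drawn, `C[c:3]1[n:11][n:4][cH:9][n:8][n:7]1.C1CC1[CH:1]=[CH2:5]>>C[C@:3]12[N:11]=[N:4][C@H:9]([N:8]=[N:7]1)[C@H:1](C1CC1)[CH2:5]2`. As drawn, from left to right, this step is a Diels-Alder reaction of an azine with an alkene.

What is the azine here? It is `C[c:3]1[n:11][n:4][cH:9][n:8][n:7]1`, a six-membered ring of four nitrogens and two carbons. Walk round it and you meet C3, N11, N4, C9, N8, N7, and then C3 again. The ring carbons C3 and C9 stand opposite each other, with the nitrogen pair N11 and N4 on one side and the pair N7 and N8 on the other. C3 carries the methyl group, and C9 carries a hydrogen.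

And the alkene? It is `[CH2:5]=[CH:1]C1CC1`. C1 bears the cyclopropyl group and one hydrogen, and C5 is a methylene end.

Which bonds change? Two bonds form, each from a ring carbon to an alkene carbon: C3-C5 is one new bond, and C9-C1 is the other. C5-C1 drops to a single bond. In the azine ring, C3-N7, N8-C9, C3-N11 and N4-C9 each drop to a single bond, while N7-N8 and N11-N4 each rise to a double bond.

What is new in the product, `C[C@:3]12[CH2:5][C@@H:1](C3CC3)[C@H:9]([N:4]=[N:11]1)[N:8]=[N:7]2`? It is bicyclic: three bridges of two atoms each span C3 and C9, two of nitrogen and a new one of carbon. C3 now bears the methyl group and C5, and C9 bears its hydrogen and C1. The cyclopropyl group stands on C1 on both sides of the arrow.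

Both barriers count from the separated molecules, at B3LYP-D3(BJ)/def2-SVP in the gas phase, with geometries and harmonic frequencies of that level; in this class two molecules meet at the saddle point. Zero-point energy is what a molecule's vibrations keep at absolute zero; a barrier takes in its change from starting point to saddle point. A correction of +2.0 kcal/mol leads from 9.1 kcal/mol in electronic energy to 11.1 kcal/mol with zero-point energy. 223 reactions of the class are counted: their median correction is +1.8 kcal/mol, and four of five run from +1.5 kcal/mol to +2.1 kcal/mol. Adding 1.8 kcal/mol to the electronic barrier of each of these reactions gave the one with zero-point energy to within 0.3 kcal/mol in at least four cases in five: the margin to keep. Here: 9.1 kcal/mol plus 1.8 kcal/mol makes 10.9 kcal/mol, against 11.1 kcal/mol computed: 0.2 kcal/mol apart, inside the margin.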